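In `Fc1ccc([C:7](=[CH2:8])/[CH:4]=[CH:9]\[CH:6]=[CH:2]/[CH3:5])cc1>>Fc1ccc(/[C:7]([CH3:8])=[CH:4]/[CH:9]=[CH:6]\[CH:2]=[CH2:5])cc1` the bond to make is H5-C8 and the bond to break is H5-C5. As drawn, from left to right, this step is a [1,7]-sigmatropic hydrogen shift. The reactant `[CH2:8]=[C:7](/[CH:4]=[CH:9]\[CH:6]=[CH:2]/[CH3:5])c1ccc(F)cc1` is an open chain of seven carbons, running C8, C7, C4, C9, C6, C2, C5, with three double bonds in alternation: C8-C7, C4-C9 and C6-C2. One end of the chain, C5, is a methyl group, and H5 is one of its three hydrogens. The other end, C8, is a methylene carbon with two hydrogens. C7, next to C8, carries no hydrogen: it bears a phenyl ring with a fluorine para to the chain. That ring is the one substituent on the chain, and C4, C9, C6 and C2 each bear one hydrogen. The double bonds C4-C9 and C6-C2 are both drawn cis. H5 has to pass from one end of the chain to the other, and the double bonds shift along the chain by one place in the same step. C7-C8 drops to a single bond, and so do C9-C4 and C2-C6. C4-C7 rises to a double bond, and so do C6-C9 and C5-C2. What is new in the product `[CH2:5]=[CH:2]/[CH:6]=[CH:9]\[CH:4]=[C:7](/[CH3:8])c1ccc(F)cc1` is a methyl group at C8, on C7 beside the phenyl ring, and a methylene end at C5 bearing two hydrogens. The double bond C6-C9 is drawn cis, and across C4-C7 the methyl carbon C8 is drawn cis to C9. The geometries come from B3LYP-D3(BJ)/def2-SVP; the barriers, electronic energies in the gas phase, count from the reactant at its lowest located minimum. This step's barrier is 19.7 kcal/mol at B3LYP/def2-SVP and 18.7 kcal/mol at B3LYP-D3(BJ)/def2-SVP: it moves by -1.0 kcal/mol. Of its class 151 steps are computed alike: for them that move has a median of -2.3 kcal/mol, and eight of ten lie between -5.0 kcal/mol and -0.9 kcal/mol: this step lies inside that span. In eight of ten or more of these steps the class's median, added to the barrier at B3LYP/def2-SVP, gave the barrier at B3LYP-D3(BJ)/def2-SVP to within 2.7 kcal/mol: on a next step of the class computed alike allow for that much. For this step too the sum came within the allowance: 17.4 kcal/mol, 1.3 kcal/mol from its barrier at B3LYP-D3(BJ)/def2-SVP.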